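A: Start with the reactant, `O=[N+]([O-])c1ccc([N:3]2[C:7](=O)[CH2:4][CH2:8]2)cc1`. N3 carries the aryl ring with its nitro group, C7 carries the carbonyl oxygen, and C4 and C8 are plain methylene groups. The ring in the reactant has four members.

B: And the step as drawn?

A: Here it is: `O=[N+]([O-])c1ccc([N:3]2[C:7](=O)[CH2:4][CH2:8]2)cc1>>O=[N+]([O-])c1ccc([N:3]=[C:7]=O)cc1.[CH2:4]=[CH2:8]`. As drawn, from left to right, this step is a [2+2] cycloreversion of a beta-lactam to an alkene and an isocyanate.

B: Which bonds change?

A: C4-C7 breaks and C8-N3 breaks. C4-C8 rises to a double bond, and N3-C7 rises to a double bond. The aryl group leaves in `O=C=Nc1ccc([N+](=O)[O-])cc1`, beside ethylene, `C=C`.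

B: How high should the climb be, reading only the structures?

A: The forecaster pictured a unimolecular fragmentation with nothing added. The forecaster thought that tearing open a saturated ring of this size would be intrinsically hard. It reasoned that the amide bond would already be partly stabilised.

B: And the balance between the two sides?

A: The forecaster reasoned that opening the ring and forming the conjugated isocyanate should pay for part of the cost. It expected that cost to include two strong single bonds and the stabilisation of the amide. It concluded that the products should lie above the reactant in electronic energy.

B: Now the calculation.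

A: One convention comes first: unless something else is named, an energy here is an electronic energy at ωB97M-V/def2-TZVP on geometries from B3LYP-D3(BJ)/def2-SVP in the gas phase, and a barrier is counted from the reactant at its lowest located minimum. The calculation finds a barrier of 60.1 kcal/mol in electronic energy above the reactant at its lowest located minimum at ωB97M-V/def2-TZVP//B3LYP-D3(BJ)/def2-SVP in the gas phase. The blind forecast of 48.0 kcal/mol for the barrier in electronic energy above the reactant at its lowest located minimum at ωB97M-V/def2-TZVP//B3LYP-D3(BJ)/def2-SVP in the gas phase came out 12.1 kcal/mol too low.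

B: Does the minimum at the reactant end of the path serve as a starting point of its own?

A: Yes, and the path carries a barrier of 60.1 kcal/mol in electronic energy above the minimum at the reactant end of the path at ωB97M-V/def2-TZVP//B3LYP-D3(BJ)/def2-SVP in the gas phase.

B: What do other levels give on the same geometries?

A: The barrier in electronic energy above the reactant at its lowest located minimum in the gas phase, always with the saddle point and the minima on both sides as optimised at B3LYP-D3(BJ)/def2-SVP, comes to 57.8 kcal/mol at B3LYP-D3(BJ)/def2-SVP, 55.6 kcal/mol at B3LYP-D3(BJ)/6-31G(d), 60.3 kcal/mol at M06-2X/def2-TZVP, 61.8 kcal/mol at ωB97X-D/def2-TZVP and 60.1 kcal/mol at ωB97M-V/def2-TZVP.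

B: And each shift against the level of the geometries?

A: Set against B3LYP-D3(BJ)/def2-SVP, B3LYP-D3(BJ)/6-31G(d)//B3LYP-D3(BJ)/def2-SVP lowers the barrier, counted from the reactant at its lowest located minimum, by 2.2 kcal/mol, both in electronic energy in the gas phase.

B: The remaining two?

A: Set against B3LYP-D3(BJ)/def2-SVP, M06-2X/def2-TZVP//B3LYP-D3(BJ)/def2-SVP raises the barrier, counted from the reactant at its lowest located minimum, by 2.4 kcal/mol, both in electronic energy in the gas phase. Set against B3LYP-D3(BJ)/def2-SVP, ωB97X-D/def2-TZVP//B3LYP-D3(BJ)/def2-SVP raises the barrier, counted from the reactant at its lowest located minimum, by 4.0 kcal/mol, both in electronic energy in the gas phase.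

B: Where does the step lead?

A: The two ends of the path stand apart by a reaction energy of 18.8 kcal/mol in electronic energy between the minima at the two ends of the path at ωB97M-V/def2-TZVP//B3LYP-D3(BJ)/def2-SVP in the gas phase. Beside it stands a reaction energy of 18.1 kcal/mol in electronic energy between the minima at the two ends of the path at B3LYP-D3(BJ)/def2-SVP in the gas phase.

B: And with the products apart from each other?

A: That case comes to a reaction energy of 21.8 kcal/mol in electronic energy between the separate, relaxed molecules of the two sides at ωB97M-V/def2-TZVP//B3LYP-D3(BJ)/def2-SVP in the gas phase. The blind forecast of 8.0 kcal/mol for the reaction energy in electronic energy between the separate, relaxed molecules of the two sides at ωB97M-V/def2-TZVP//B3LYP-D3(BJ)/def2-SVP in the gas phase came out 13.8 kcal/mol too low.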